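`CC[C@]1(C(=O)OC)C[C@H:7]2[CH:4]=[CH:1][C@@H:6]1[C:3](=O)[O:5]2>>O=[C:3]=[O:5].CC[C@]1(C(=O)OC)C[CH:7]=[CH:4][CH:1]=[CH:6]1`

`COC(=O)[C@]1(OC(C)=O)C[C@@H:7]2[CH:4]=[CH:1][C@H:6]1[C:3](=O)[O:5]2>>O=[C:3]=[O:5].COC(=O)[C@]1(OC(C)=O)C[CH:7]=[CH:4][CH:1]=[CH:6]1`

The two reactions shown share their class: either one, taken from left to right as drawn, is a retro-Diels-Alder loss of carbon dioxide from the bicyclic adduct of a 2-pyrone and an alkene.

The ethyl member and the acetoxy member share one bicyclic frame on the left-hand side. Its bridgehead carbons are C6 and C7, and three two-atom bridges join them: C1 and C4 with a double bond between them, C3 and O5 as the carbonyl carbon and ring oxygen of a cyclic ester, and a quaternary ring carbon bearing a methyl ester group, with a methylene group beside it. C1, C3 and the quaternary carbon are the bridge atoms bonded to C6; C4, O5 and the methylene carbon are those bonded to C7. The right-hand side of each reaction has two molecules: carbon dioxide, which holds C3 and O5, and a six-membered carbocycle. In both members the bonds C6-C3 and C7-O5 break. C6-C1, C4-C7 and O5-C3 each rises to a double bond, and C1-C4 drops to a single bond. The one changed group stands on the quaternary carbon: an ethyl group in the ethyl member, and an acetoxy group, attached through its oxygen, in the acetoxy member. On each side of either reaction this carbon is bonded to C6 and separated from C7 by the methylene carbon, so the group sits next to C6, and none of its own atoms has a bond that changes.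

The level B3LYP-D3(BJ)/def2-SVP and electronic energy are common to the four reaction energies; lower means more negative or less positive, and a lower member is named only where the two differ by more than 1.0 kcal/mol; in the solvent model no structure is relaxed again: reactants and products stand as optimised in the gas phase; right-hand side less left-hand side, taken between the separate, relaxed molecules of the two sides: that is either member's reaction energy. The ethyl member has a reaction energy of -1.6 kcal/mol in the gas phase, the acetoxy member one of -2.0 kcal/mol; with a difference of 0.4 kcal/mol no lower member is named. For the reaction energy in a conductor-like polarizable continuum model of toluene the calculation returns 0.1 kcal/mol for the ethyl member and -1.0 kcal/mol for the acetoxy member; the two differ by 1.1 kcal/mol, with the acetoxy member the lower. The difference, the acetoxy member's reaction energy less the ethyl member's, is itself a reaction energy: that of a formal exchange, the acetoxy member's reaction run forwards and the ethyl member's run backwards. As the medium changes, the ethyl member's reaction energy shifts by +1.7 kcal/mol, the acetoxy member's by +1.0 kcal/mol; the difference between the two changes by 0.7 kcal/mol, from -0.4 kcal/mol to -1.1 kcal/mol. For this class the count runs over 107 pairs, which draw on 109 reactions: the median sizes are 1.9 kcal/mol for the shift of a reaction energy and 0.3 kcal/mol for the change of a difference; in eight pairs out of ten the change stays at 0.5 kcal/mol or less; ranking is possible in the gas phase for 50 pairs: in the conductor-like model of toluene the ranking comes out the same in 45, opposite in none, too close to call in 5; this pair was itself counted for the class. For one more pair from the class, the difference in the gas phase is kept as the estimate in the conductor-like model of toluene, with 0.5 kcal/mol either way covering eight cases out of ten; in 45 of the 50 ranked pairs the lower member stays the same; for a single reaction energy the median shift is 1.9 kcal/mol: at least twice a difference's 0.3 kcal/mol; what is measured is the change of medium, not the error of the continuum model. This pair: a change of 0.7 kcal/mol in the difference, outside the 0.5 kcal/mol that covers eight pairs in ten; the call is too close in the gas phase; in the conductor-like model of toluene the lower reaction energy belongs to the acetoxy member.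

How often such an estimate holds was counted on some computed cases of the class; for further cases it may hold less often.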